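Start with what the forecaster could see, and what it could not. It could see the two structures, `O=[CH:5][CH:4](O)[C:3](=[O:8])O` going to `O=CO/C(O)=C/O`, the list of bonds that change, and the question asked. It saw no energy, no length and no bond order from any calculation. You are in the same position for a moment, so look at the drawing with me.

What has to happen? The formyl carbon C5 sits on C4 in the reactant. In the product it sits on O8, the oxygen that was the carbonyl oxygen of the acid group. So C5-O8 forms and C4-C5 breaks. Beside these two, C4-C3 rises to a double bond, and C3-O8 drops to a single bond. Now count the atoms that take part: C4, C3, O8 and C5. O8 is bonded to C3 and C3 to C4, so the reacting atoms close a ring of four atoms.

How did the forecast run from there? The forecaster reasoned that a carbon fragment shifting across such a tight ring could not keep good overlap with both ends at once. It thought the carbonyl of the formyl group might help by taking up some negative charge while C5 is only partly bonded. The forecaster judged that the hydroxyl groups could steady some positive character on the carbon frame, but that the geometry would stay uncomfortable. A tall barrier was therefore expected, above what a proton transfer would usually cost. For the geometry, the forecaster pictured the migrating carbon roughly midway, with both partial bonds expected to be stretched. The new bond to oxygen should, in the forecaster's view, be the shorter of the two, since bonds from carbon to oxygen were thought to run shorter than bonds between carbons. The forecaster assumed that the energies of the two sides would not lie widely apart, so the transition state should sit near the middle of the path.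

Now the calculation, beginning with the geometry. The bond that opens starts as C4-C5 at 1.52 Å at the reactant end of the path, and the optimised saddle point has C4-C5 at 2.14 Å at the transition state. On that distance, the forecast of 2.05 Å for C4-C5 came out 0.09 Å too short, which counts as a hit. And the new bond? The same structure shows C5-O8 at 1.74 Å, on the way to C5-O8 at 1.36 Å at the product end of the path. The blind forecast of 1.95 Å for C5-O8 at the transition state came out 0.21 Å too long.

How high is the climb? Before any energy you need the convention: the level is ωB97M-V/def2-TZVP//B3LYP-D3(BJ)/def2-SVP in the gas phase and the energies are given in electronic energy, unless something else is named; a barrier is counted from the minimum at the reactant end of the path. For this shift of C5 the calculation finds a barrier in electronic energy above the minimum at the reactant end of the path at ωB97M-V/def2-TZVP//B3LYP-D3(BJ)/def2-SVP in the gas phase that comes to 62.0 kcal/mol. As for that height, the blind forecast of 55.0 kcal/mol for the barrier in electronic energy above the minimum at the reactant end of the path at ωB97M-V/def2-TZVP//B3LYP-D3(BJ)/def2-SVP in the gas phase came out 7.0 kcal/mol too low. The other end of the path lies at a reaction energy of 23.0 kcal/mol in electronic energy between the minima at the two ends of the path at ωB97M-V/def2-TZVP//B3LYP-D3(BJ)/def2-SVP in the gas phase. At this level, the two sides lie further apart in energy than the forecaster assumed.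

Where along the path does the saddle point stand? One definition comes in here: by bond order is meant the Wiberg bond order in the IAO basis, by charge the IAO charge, at B3LYP-D3(BJ)/def2-SVP. With that in hand, C5-O8 has covered 48% of the way to its product bond order at the transition state, and C4-C5 has covered 64% of the way to its product bond order. On average the two forming and breaking bonds stand at 56% of their change in bond order. Concerning the place of the saddle point, the blind forecast that the transition state would be central holds: this is a central transition state.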